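`COC(=O)c1ccc([C:1]#[N+:7][CH-:2][C:4](C)=[CH2:9])cc1`

C1 carries a benzene ring, and that ring bears an ester group para to C1. C1 is joined to N7 by a triple bond. N7 holds the formal positive charge and its neighbour C2 the formal negative charge. C2 has one hydrogen and is bonded to C4, and C4 carries a methyl group and the methylene end C9. The reaction as drawn is `COC(=O)c1ccc([C:1]#[N+:7][CH-:2][C:4](C)=[CH2:9])cc1>>COC(=O)c1ccc([C:1]2=[N:7][CH:2]=[C:4](C)[CH2:9]2)cc1`.

As drawn, from left to right, this step is a 1,5-electrocyclisation of a C-vinyl nitrile ylide.

Which bonds have to change? The new bond C1-C9 forms. C2-C4 rises to a double bond, and C4-C9 drops to a single bond. C1-N7 is drawn triple in the reactant and double in the product. The product carries neither formal charge, and its ring has five members, one of them nitrogen.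

How high is the barrier of this step, from which point is it counted, and what happens to it at another level of theory? energies are given in electronic energy at ωB97M-V/def2-TZVP//B3LYP-D3(BJ)/def2-SVP in the gas phase, unless something else is named, and a barrier is counted from the reactant at its lowest located minimum. On that convention, the step has a 10.4 kcal/mol barrier in electronic energy above the reactant at its lowest located minimum at ωB97M-V/def2-TZVP//B3LYP-D3(BJ)/def2-SVP in the gas phase.

Does the count change with its starting point? The path itself begins at a minimum of its own, and the calculation places a 9.2 kcal/mol barrier in electronic energy above the minimum at the reactant end of the path at ωB97M-V/def2-TZVP//B3LYP-D3(BJ)/def2-SVP in the gas phase on the step.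

What does the level do while the structures stay fixed? With the saddle point and the minima on both sides kept as optimised at B3LYP-D3(BJ)/def2-SVP, the barrier in electronic energy above the reactant at its lowest located minimum in the gas phase comes to 12.6 kcal/mol at B3LYP-D3(BJ)/def2-SVP, 11.5 kcal/mol at B3LYP-D3(BJ)/6-31G(d), 12.0 kcal/mol at PBE0-D3(BJ)/def2-SVP, 12.4 kcal/mol at ωB97X-D/def2-SVP and 10.4 kcal/mol at ωB97M-V/def2-TZVP.

How far does each of these levels stand from the level of the geometries? For the first of them, going from B3LYP-D3(BJ)/def2-SVP to B3LYP-D3(BJ)/6-31G(d)//B3LYP-D3(BJ)/def2-SVP, in electronic energy in the gas phase, lowers the barrier, counted from the reactant at its lowest located minimum, by 1.1 kcal/mol. The next comparison is of the same kind: going from B3LYP-D3(BJ)/def2-SVP to PBE0-D3(BJ)/def2-SVP//B3LYP-D3(BJ)/def2-SVP, in electronic energy in the gas phase, moves the barrier, counted from the reactant at its lowest located minimum, by 0.6 kcal/mol, which counts as about the same. For the third, going from B3LYP-D3(BJ)/def2-SVP to ωB97X-D/def2-SVP//B3LYP-D3(BJ)/def2-SVP, in electronic energy in the gas phase, moves the barrier, counted from the reactant at its lowest located minimum, by 0.2 kcal/mol, which counts as about the same.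

Where does the step lead? It ends at the five-membered ring of the product.

The path has a reaction energy of -52.2 kcal/mol in electronic energy between the minima at the two ends of the path at ωB97M-V/def2-TZVP//B3LYP-D3(BJ)/def2-SVP in the gas phase.

The same path has a reaction energy of -44.7 kcal/mol in electronic energy between the minima at the two ends of the path at B3LYP-D3(BJ)/def2-SVP in the gas phase.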